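Look at the board with me and read the step from left to right: `C[N:8](C)Cc1ccc(F)cc1.[CH3:7][Br:1]>>C[N+:8](C)(Cc1ccc(F)cc1)[CH3:7].[Br-:1]`. The forecaster reasoned that the nitrogen N8 would attack the methyl carbon C7 from the back and push bromide out. The step drawn here, read from left to right, is a Menshutkin reaction (an amine with an alkyl halide). Partner A is `C[N:8](C)Cc1ccc(F)cc1`, which bears N8, and partner B is `[CH3:7][Br:1]`, which bears Br1 and C7.

What can you read off the drawing? N8 carries two methyl groups and a benzyl group, and the ring of that benzyl group bears a fluorine in the para position. C7 carries three hydrogens and Br1. The new bond is N8-C7, and the bond that breaks is C7-Br1.

Now follow the reasoning of someone who has only these structures. How good a nucleophile is N8? The forecaster reasoned that the benzyl group would pull weakly on N8 through the sigma framework and that the para fluorine would add a further weak pull. It judged N8 an ordinary tertiary amine nitrogen of moderate nucleophilicity. The forecaster thought the benzyl arm would rotate away from the approach axis.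

And the other partner? The forecaster expected an easy attack, with a methyl group as the target and bromide as a good leaving group. The forecaster reasoned that a polar medium would stabilise the developing charge separation and lower the barrier. It concluded with one figure for that barrier.

What should the saddle point look like, then? The forecaster pictured C7 as trigonal there. It expected C7-Br1 to be stretched beyond its normal length yet unbroken, and it expected N8-C7 to be partly formed and still long. The forecaster guessed one distance for each of these two bonds. It reasoned that a neutral nucleophile with a charged leaving group should give a fairly symmetric transition state in terms of bond-order change. The forecaster concluded that the transition state would be central, balanced between reactant and product character.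

Now let us turn to the calculation, and begin with the climb. How high is it? What follows is electronic energy at ωB97M-V/def2-TZVP on geometries from B3LYP-D3(BJ)/ma-def2-SVP (with p functions on hydrogen) in a conductor-like polarizable continuum model of acetonitrile wherever nothing else is named, with each barrier counted from the separated molecules; the geometries were optimised in that medium too. Two barriers are on the board. The one from the geometry method is a 4.1 kcal/mol barrier in electronic energy above the separated molecules at B3LYP-D3(BJ)/ma-def2-SVP (with p functions on hydrogen) in a conductor-like polarizable continuum model of acetonitrile. Next to it stands a 10.2 kcal/mol barrier in electronic energy above the separated molecules at ωB97M-V/def2-TZVP//B3LYP-D3(BJ)/ma-def2-SVP (with p functions on hydrogen) in a conductor-like polarizable continuum model of acetonitrile. The blind forecast of 22.0 kcal/mol for the barrier in electronic energy above the separated molecules at ωB97M-V/def2-TZVP//B3LYP-D3(BJ)/ma-def2-SVP (with p functions on hydrogen) in a conductor-like polarizable continuum model of acetonitrile was 11.8 kcal/mol too high.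

And the balance of the whole step? The calculation puts it at a -24.9 kcal/mol reaction energy in electronic energy between the separate, relaxed molecules of the two sides at ωB97M-V/def2-TZVP//B3LYP-D3(BJ)/ma-def2-SVP (with p functions on hydrogen) in a conductor-like polarizable continuum model of acetonitrile.

What does it cost to bring each partner into shape for the climb? The electronic distortion energy of partner B at B3LYP-D3(BJ)/ma-def2-SVP (with p functions on hydrogen) in a conductor-like polarizable continuum model of acetonitrile, 13.9 kcal/mol, is larger than that of partner A, 0.3 kcal/mol. Between the two partners in those shapes you then have an electronic interaction energy of -10.2 kcal/mol between the two distorted partners at the transition state at B3LYP-D3(BJ)/ma-def2-SVP (with p functions on hydrogen) in a conductor-like polarizable continuum model of acetonitrile.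

Let us go to the geometry. Along the path the bonds change in one stage. At the saddle point, the three reacting atoms give an angle N8-C7-Br1 of 180° at the transition state. Take the bond that breaks, and you find C7-Br1 measuring 1.98 Å at the reactant end of the path and C7-Br1 measuring 2.32 Å at the transition state. The forecast of 2.48 Å for C7-Br1 was 0.16 Å too long. Take the bond that forms, and the computed path has N8-C7 measuring 1.50 Å at the product end of the path and N8-C7 measuring 2.24 Å at the transition state. The forecast of 2.10 Å for N8-C7 was 0.14 Å too short, which counts as a hit.

Now look at the electrons. The charges are IAO charges and the bond orders are of Wiberg's kind, in the IAO basis, at B3LYP-D3(BJ)/ma-def2-SVP (with p functions on hydrogen). Atom by atom, the computed structures give a charge of -0.23 e on N8 at the reactant end of the path and a charge of -0.14 e on N8 at the transition state. For the methyl carbon, you have a charge of -0.39 e on C7 at the reactant end of the path and a charge of -0.28 e on C7 at the transition state. For the bromine, the pair is a charge of -0.15 e on Br1 at the reactant end of the path and a charge of -0.52 e on Br1 at the transition state. Counted by molecule, partner A has given up 0.25 e of charge at the transition state, and partner B has taken up 0.25 e of charge at the transition state.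

How far have the two bonds come? The optimised saddle point has N8-C7 with a bond order of 0.29 at the transition state and C7-Br1 with a bond order of 0.61. Measured against the two ends of the path, N8-C7 has made 29% of its change in bond order, and C7-Br1 has made 37% of its change in bond order. On average the two forming and breaking bonds stand at 33% of their change in bond order. The blind forecast that the transition state would be central does not hold: the transition state is early.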